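`Fc1cc(F)cc([CH2:3]/[CH:11]=[CH:4]\[CH:8]=[CH:6]/[CH:2]=[CH2:7])c1`

In the reactant, C3 is a methylene carbon whose two carbon neighbours are a phenyl ring, carrying two fluorine atoms meta to C3, and the alkene carbon C11. At the other end of the chain stands C7, a terminal methylene carbon whose only carbon neighbour is C2. Three double bonds lie along the chain from C11 to C7. The reaction as drawn is `Fc1cc(F)cc([CH2:3]/[CH:11]=[CH:4]\[CH:8]=[CH:6]/[CH:2]=[CH2:7])c1>>Fc1cc(F)cc(\[CH:3]=[CH:11]/[CH:4]=[CH:8]\[CH:6]=[CH:2]/[CH3:7])c1`. H3 leaves C3 and ends on C7: H3-C3 breaks, and H3-C7 forms. Along the chain, C3-C11 rises to a double bond, C11-C4 drops to a single bond, C4-C8 rises to a double bond, C8-C6 drops to a single bond, C6-C2 rises to a double bond and C2-C7 drops to a single bond. The step drawn here, read from left to right, is a [1,7]-sigmatropic hydrogen shift.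

How high is the barrier to this step, and what happens to that number when the kind of energy, the level or the medium is changed? Throughout, energies are given in electronic energy at ωB97M-V/def2-TZVP//B3LYP-D3(BJ)/def2-SVP in the gas phase, unless something else is named, and a barrier is counted from the reactant at its lowest located minimum. The calculation finds a 26.2 kcal/mol barrier in electronic energy above the reactant at its lowest located minimum at ωB97M-V/def2-TZVP//B3LYP-D3(BJ)/def2-SVP in the gas phase. Zero-point energy is the vibrational energy that a molecule retains in its lowest vibrational state. With this term included, the step has a 23.6 kcal/mol barrier in electronic energy with zero-point energy above the reactant at its lowest located minimum at ωB97M-V/def2-TZVP//B3LYP-D3(BJ)/def2-SVP in the gas phase. Enthalpy brings a 22.6 kcal/mol barrier in enthalpy above the reactant at its lowest located minimum at ωB97M-V/def2-TZVP//B3LYP-D3(BJ)/def2-SVP in the gas phase. The free energy comes next, with a 26.4 kcal/mol barrier in free energy (harmonic, 1 atm) above the reactant at its lowest located minimum at ωB97M-V/def2-TZVP//B3LYP-D3(BJ)/def2-SVP in the gas phase. A different treatment of the low modes brings a 25.4 kcal/mol barrier in free energy (low modes after Grimme, 1 atm) above the reactant at its lowest located minimum at ωB97M-V/def2-TZVP//B3LYP-D3(BJ)/def2-SVP in the gas phase. The standard state is the final variable among the kinds of energy: the two free energies become a 26.4 kcal/mol barrier in free energy (harmonic, 1 M) above the reactant at its lowest located minimum at ωB97M-V/def2-TZVP//B3LYP-D3(BJ)/def2-SVP in the gas phase and a 25.4 kcal/mol barrier in free energy (low modes after Grimme, 1 M) above the reactant at its lowest located minimum at ωB97M-V/def2-TZVP//B3LYP-D3(BJ)/def2-SVP in the gas phase.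

The geometries now stay fixed while the level is varied: the barrier in electronic energy above the reactant at its lowest located minimum in the gas phase, always with the saddle point and the minima on both sides as optimised at B3LYP-D3(BJ)/def2-SVP, comes to 19.6 kcal/mol at B3LYP-D3(BJ)/def2-SVP, 26.9 kcal/mol at B3LYP/6-31G(d), 21.8 kcal/mol at ωB97X-D/def2-SVP, 24.6 kcal/mol at ωB97X-D/def2-TZVP and 26.2 kcal/mol at ωB97M-V/def2-TZVP. Each single-point level can also be set beside the level of the geometry. Set against B3LYP-D3(BJ)/def2-SVP, B3LYP/6-31G(d)//B3LYP-D3(BJ)/def2-SVP raises the barrier, counted from the reactant at its lowest located minimum, by 7.3 kcal/mol, both in electronic energy in the gas phase. In the same way, set against B3LYP-D3(BJ)/def2-SVP, ωB97X-D/def2-SVP//B3LYP-D3(BJ)/def2-SVP raises the barrier, counted from the reactant at its lowest located minimum, by 2.2 kcal/mol, both in electronic energy in the gas phase. The third comparison runs alike: set against B3LYP-D3(BJ)/def2-SVP, ωB97X-D/def2-TZVP//B3LYP-D3(BJ)/def2-SVP raises the barrier, counted from the reactant at its lowest located minimum, by 5.0 kcal/mol, both in electronic energy in the gas phase.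

A solvent enters last. For the first continuum model, going from the gas phase to a conductor-like polarizable continuum model of toluene at B3LYP-D3(BJ)/def2-SVP, in electronic energy, moves the barrier, counted from the reactant at its lowest located minimum, by 0.6 kcal/mol, which counts as about the same. For the second, going from the gas phase to the SMD (solvation model based on density) continuum model of toluene at B3LYP-D3(BJ)/def2-SVP, in electronic energy, moves the barrier, counted from the reactant at its lowest located minimum, by 0.6 kcal/mol, which counts as about the same.

Where does the step lead? The step has a reaction energy of -4.1 kcal/mol in electronic energy between the minima at the two ends of the path at ωB97M-V/def2-TZVP//B3LYP-D3(BJ)/def2-SVP in the gas phase. The path shows a reaction energy of -5.7 kcal/mol in electronic energy between the minima at the two ends of the path at B3LYP-D3(BJ)/def2-SVP in the gas phase.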